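A glance at `CC/[N:6]=[C:4](\C)[O:8][C:5](=O)c1ccc(Cl)cc1>>CC[N:6]([C:4](C)=[O:8])[C:5](=O)c1ccc(Cl)cc1` puts the aroyl group on O8 at the left of the arrow and on N6 at the right. The forecaster pictured one single motion, with N6 attacking C5 while O8 lets go. As drawn, from left to right, this step is a Mumm rearrangement. On the left, N6 carries the ethyl group and a double bond to C4, and C4 also bears a methyl group and O8. Across the arrow, N6-C5 forms, O8-C5 breaks, C4-O8 rises to a double bond and C4-N6 drops to a single bond.

The forecaster reasoned that the shift must pass through a tight closed ring of N6, C4, O8 and C5. It reasoned that overlap would be poor for both the forming and the breaking bond. The ring on C5 should have to twist away from the carbonyl as C5 turns pyramidal. N6 was thought to be a reasonable nucleophile, and the chlorine should help C5 slightly. The new double-bond character in C4-O8 should ease the departure of O8. The forecaster judged that these helps would be outweighed by the tight ring, and it settled on a figure for the barrier on those terms. It argued that both bonds run to the same carbon and would change almost in step, so the saddle point should be central. Both bonds should reach similar stretched lengths at that point. The forecaster pictured O8-C5 as the shorter of the two, since oxygen was thought to be the tighter partner.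

Now to the optimised structure. The saddle point in the calculation has a single imaginary frequency of 368i cm-1. The nitrogen side comes up for inspection next. The path ends with N6-C5 measuring 1.42 Å at the product end of the path. Back at the saddle point, the computed geometry has N6-C5 measuring 1.85 Å at the transition state. The forecast of 2.00 Å for N6-C5 turned out 0.15 Å too long, which counts as a hit. Over on the oxygen side, the path starts from O8-C5 measuring 1.39 Å at the reactant end of the path. The same saddle point has O8-C5 measuring 1.74 Å at the transition state. The forecast of 1.85 Å for O8-C5 turned out 0.11 Å too long, which counts as a hit.

Next come the bond orders and charges. The bond orders are of Wiberg's kind, in the IAO basis and the charges are IAO charges, at B3LYP-D3(BJ)/def2-SVP. Around C5, the structure has N6-C5 with a bond order of 0.45 at the transition state and O8-C5 with a bond order of 0.50. At C4 there is C4-O8 with a bond order of 1.27 and C4-N6 with a bond order of 1.57. For the charges, the nitrogen starts with -0.33 e on N6 at the reactant end of the path and then has -0.26 e on N6 at the transition state. The oxygen that leaves C5 starts with -0.36 e on O8 at the reactant end of the path and then has -0.43 e on O8 at the transition state. The carbon between them has 0.53 e on C5 at the reactant end of the path and then 0.49 e on C5 at the transition state.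

How far have the bonds come? N6-C5 has covered 42% of the way to its product bond order, and O8-C5 has covered 46% of the way to its product bond order. The two forming and breaking bonds have made 44% of their change in bond order on average, with a synchronicity of 0.96 at the transition state. On the look of the saddle point, the blind forecast that the transition state would be central holds: the saddle point is central.

Energy remains, the figure a chemist planning this step wants to see. Unless the sentence names something else, read every energy as electronic energy at PBE0-D3(BJ)/def2-TZVP on geometries from B3LYP-D3(BJ)/def2-SVP in the gas phase and every barrier as measured from the reactant at its lowest located minimum. Between the two ends of the step the calculation reports a reaction energy that comes to -14.7 kcal/mol in electronic energy between the reactant and the product, each at its lowest located minimum at PBE0-D3(BJ)/def2-TZVP//B3LYP-D3(BJ)/def2-SVP in the gas phase. The climb to the saddle point comes out as a barrier of 19.3 kcal/mol in electronic energy above the reactant at its lowest located minimum at PBE0-D3(BJ)/def2-TZVP//B3LYP-D3(BJ)/def2-SVP in the gas phase. The blind forecast of 34.0 kcal/mol for the barrier in electronic energy above the reactant at its lowest located minimum at PBE0-D3(BJ)/def2-TZVP//B3LYP-D3(BJ)/def2-SVP in the gas phase turned out 14.7 kcal/mol too high.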